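On seeing `CC/[CH:5]=[N+:2](\C)[CH2-:3].C[C:7](C)=[CH2:4]>>CC[C@H:5]1[N:2](C)[CH2:3][C:7](C)(C)[CH2:4]1`, the forecaster thought of a reactive ylide meeting an alkene that bears only two methyl groups. As drawn, from left to right, this step is a 1,3-dipolar cycloaddition of an azomethine ylide to an alkene. Partner A is `[CH2-:3]/[N+:2](C)=[CH:5]/CC`, which bears N2, C3 and C5, and partner B is `[CH2:4]=[C:7](C)C`, which bears C4 and C7. The ring drawn in the product has five atoms: N2, C3, C7, C4 and C5. Nitrogen N2 carries a methyl group, C5 carries the ethyl group, and C3 is a bare methylene end. On partner B, C4 is a bare methylene end and C7 carries the two methyl groups. C3-C7 and C5-C4 are the two new bonds. C4-C7 drops to a single bond, and C5-N2 drops to a single bond. In the product, C7 has four carbon neighbours.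

The forecaster reasoned that the alkene, lacking activation, would offer no especially small orbital gap, while the reactive ylide should keep the intrinsic barrier within bounds. The extra cost was expected at C7, where two methyl groups would stand in the way of the incoming C3. The forecaster concluded that the barrier should stand somewhat above that of an unsubstituted pair. For the geometry, the forecaster reasoned that a step releasing energy should have an early transition state with both new bonds long. The two bonds were expected to differ. It reasoned that C7 would be the harder site to reach and would carry the smaller orbital lobe of the alkene, so C3-C7 should stay the longer bond and C5-C4 should be the shorter one.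

The calculation now takes over, beginning with the energies. Throughout, the level is ωB97M-V/def2-TZVP//B3LYP-D3(BJ)/def2-SVP in the gas phase, the energies are given in electronic energy and a barrier is counted from the complex of the two partners, unless something else is named. The climb to the transition state comes out as a barrier of 4.1 kcal/mol at ωB97M-V/def2-TZVP//B3LYP-D3(BJ)/def2-SVP in the gas phase, in electronic energy, above the complex of the two partners. The blind forecast of 13.0 kcal/mol for the barrier in electronic energy above the complex of the two partners at ωB97M-V/def2-TZVP//B3LYP-D3(BJ)/def2-SVP in the gas phase came out 8.9 kcal/mol too high. This saddle point has a single imaginary frequency of 256i cm-1. Over the whole path, the calculation has a -67.7 kcal/mol reaction energy at ωB97M-V/def2-TZVP//B3LYP-D3(BJ)/def2-SVP in the gas phase, in electronic energy, between the minima at the two ends of the path.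

What does it cost to bring the partners into the shape of the saddle point? The electronic distortion energy of partner A at B3LYP-D3(BJ)/def2-SVP in the gas phase, 4.6 kcal/mol, and that of partner B, 5.2 kcal/mol, are about the same. Against this stands an electronic interaction energy of -12.6 kcal/mol between the two distorted partners at the transition state at B3LYP-D3(BJ)/def2-SVP in the gas phase.

The geometry comes next, one bond at a time. On the side of C5, the optimised structure has C5-C4 at 2.52 Å at the transition state, and the forecast of 2.20 Å for C5-C4 came out 0.32 Å too short. The side of C7 shows C3-C7 at 2.52 Å. The forecast of 2.40 Å for C3-C7 came out 0.12 Å too short, which counts as a hit. The finished ring has C5-C4 at 1.55 Å at the product end of the path and C3-C7 at 1.57 Å.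

How far have the bonds come at the saddle point? For the quantities used from here on, charges are IAO charges and bond orders are Wiberg bond orders in the IAO basis, at B3LYP-D3(BJ)/def2-SVP. The two new links show C5-C4 with a bond order of 0.22 at the transition state and C3-C7 with a bond order of 0.22. The remaining bonds of the reacting atoms show C4-C7 with a bond order of 1.67, C5-N2 with a bond order of 1.34 and C3-N2 with a bond order of 1.31. The two carbon ends of partner A start with a charge of -0.19 e on C5 at the reactant end of the path and a charge of -0.40 e on C3. At the saddle point the same two atoms carry a charge of -0.13 e on C5 at the transition state and a charge of -0.33 e on C3. Within the imaginary mode, C5-C4 makes up 41% of the stretching of the two forming bonds in the imaginary mode, and C3-C7 makes up 59% of the stretching of the two forming bonds in the imaginary mode. Along the path the bonds change in one stage. On average the two forming bonds stand at 21% of their change in bond order at the transition state, and C3-C7 and C5-C4 are about equally far along at the transition state. On the position of the saddle point along the path, the blind forecast that the transition state would be early holds: the transition state is early.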